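`c1ccc([C:2]2=[CH:4][C:9](=[O:3])[C:10](=[O:5])[O:7]2)c(C2OCCO2)c1>>c1ccc([C:2]([CH:4]=[C:9]=[O:3])=[O:7])c(C2OCCO2)c1.[C-:10]#[O+:5]`

`O=[N+]([O-])c1ccccc1[C:2]1=[CH:4][C:9](=[O:3])[C:10](=[O:5])[O:7]1>>O=[N+]([O-])c1ccccc1[C:2]([CH:4]=[C:9]=[O:3])=[O:7].[C-:10]#[O+:5]`

Each of the two reactions drawn here, read from left to right, is a loss of carbon monoxide from a furan-2,3-dione to an alpha-oxoketene.

The single change between the two structures is one substituent on the benzene ring: a 1,3-dioxolan-2-yl group in the 1,3-dioxolan-2-yl member, a nitro group in the nitro member. The 1,3-dioxolan-2-yl group is a saturated five-membered ring of three carbons and two oxygens, bound to the benzene ring through the carbon that stands between the two oxygens. The nitro group is bound through its nitrogen, which bears a formal positive charge, and one of its two oxygens bears a formal negative charge. Everything else is shared. Each reactant holds a five-membered ring of C2, C4, C9, C10 and O7, with a double bond between C2 and C4, a ketone oxygen O3 on C9 and a carbonyl oxygen O5 on C10; O7 links C10 back to C2. The benzene ring is attached at C2, and the changed group stands on the neighbouring benzene carbon. It stands on no reacting atom and on no neighbour of one: two benzene carbons separate it from C2. In both reactions O7-C10 and C10-C9 break, and no bond forms. O7-C2 rises to a double bond, C4-C2 drops to a single bond, C9-C4 rises to a double bond, and C10-O5 rises to a triple bond. The products are carbon monoxide, made up of C10 and O5, and an alpha-oxoketene that keeps the benzene ring and its group: C2 is a ketone carbon bearing O7, and C4 joins it to the ketene carbon C9, which carries O3.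

Which barrier is the lower is said only for gaps over 1.0 kcal/mol; for either member a barrier is the height above the reactant at its lowest located minimum; the barriers are given in electronic energy, in the gas phase; the geometries come from B3LYP-D3(BJ)/def2-SVP for both levels. At M06-2X/def2-TZVP the barrier is 30.6 kcal/mol for the 1,3-dioxolan-2-yl member and 27.0 kcal/mol for the nitro member: the nitro member has the lower barrier, by 3.6 kcal/mol. The 1,3-dioxolan-2-yl member's barrier stands at 29.1 kcal/mol and the nitro member's at 26.1 kcal/mol at ωB97M-V/def2-TZVP; the gap is 3.0 kcal/mol, and the lower barrier is the nitro member's. From M06-2X/def2-TZVP to ωB97M-V/def2-TZVP the 1,3-dioxolan-2-yl member's barrier moves by -1.5 kcal/mol and the nitro member's by -0.9 kcal/mol; taken as the nitro member's barrier less the 1,3-dioxolan-2-yl member's, the gap is -3.6 kcal/mol at M06-2X/def2-TZVP and -3.0 kcal/mol at ωB97M-V/def2-TZVP, a move of 0.6 kcal/mol. Among 345 counted pairs that 238 reactions of the class form, the same change of level moves a barrier by 1.2 kcal/mol in the median and a pair's gap by 0.2 kcal/mol, sizes without sign; eight of ten gaps move by 0.6 kcal/mol or less; the order that is called at M06-2X/def2-TZVP, in 196 pairs, stands at ωB97M-V/def2-TZVP in 186, is turned round in none and is too close to call in 10; this pair is one of those counted. Turning to a further pair of the class, what the gap is at M06-2X/def2-TZVP serves as the estimate at ωB97M-V/def2-TZVP, and eight of ten stay within 0.6 kcal/mol of that; a single barrier is another matter: its median move, 1.2 kcal/mol, is at least twice the gap's, 0.2 kcal/mol; how true either level is lies outside these numbers. Worked on this pair: a move of 0.6 kcal/mol, within the allowance of 0.6 kcal/mol; the nitro member has the lower barrier at M06-2X/def2-TZVP and at ωB97M-V/def2-TZVP alike: the order holds.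

How often such an estimate holds was counted on some computed cases of the class; for further cases it may hold less often.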